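Reading `[H]/N=[C:8](\[NH-:6])[N@@+:7]1(N)C[C:3]1=C>>[H]/N=[C:8]1\[NH:6][C:3](=C)C[N:7]1N` from the left, N7 is a positively charged ring nitrogen that bears an amino group, and N6 is a negatively charged nitrogen with one hydrogen, sitting on C8. Its class: steps of two public data sets, computed anew, in which bonds between the same elements form, break and change their order in the same pattern. C8 carries three nitrogens: N6, N7 and an imine nitrogen with its own hydrogen. N7 has four bonds, to C8, to the amino group, to a ring methylene carbon and to C3. That makes a three-membered ring of N7, the ring methylene carbon and C3. C3 also has a double bond out of the ring to a terminal methylene group, and it bears no hydrogen. The plus on N7 and the minus on N6 cancel, so the molecule as drawn is neutral. For a synthetic chemist the job is to find what must be cut and what must be joined. N7-C3 breaks, and the three-membered ring opens. N6-C3 forms, joining the negatively charged nitrogen to the ring carbon that holds the double bond. At the saddle point the reacting atoms N6, C3, N7 and C8 form a ring of four atoms. The product has a new five-membered ring, with no charges drawn on it: N6 is a neutral ring nitrogen that keeps its hydrogen, N7 is a neutral ring nitrogen that keeps its amino group, C3 now bears N6 and keeps its double bond to the terminal methylene group, and C8 keeps its imine nitrogen outside the ring. Barriers from the minimum at the reactant end of the path, in electronic energy, in the gas phase, on geometries optimised at B3LYP-D3(BJ)/def2-SVP. +0.2 kcal/mol: by so much this step's barrier moves from B3LYP/def2-SVP, 22.4 kcal/mol, to B3LYP-D3(BJ)/def2-SVP, 22.6 kcal/mol. Among the 59 steps of its class computed alike the median move is +0.3 kcal/mol; between -0.6 kcal/mol and +0.7 kcal/mol lie eight of ten: this step lies inside that span. The class's median move, +0.3 kcal/mol, is small: what counts on a next step of this class computed alike is the allowance: the barrier at B3LYP/def2-SVP with the median added came within 0.9 kcal/mol of the barrier at B3LYP-D3(BJ)/def2-SVP in eight of ten or more of these steps. This step's own sum, 22.7 kcal/mol, misses its barrier at B3LYP-D3(BJ)/def2-SVP by 0.1 kcal/mol: within the allowance; without the median added the miss is 0.2 kcal/mol; this step is one of the 59 steps counted.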